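Start with me at the reactant end of the path, where every bond stands as drawn: `CC(C)(C)c1ncc[c:1](=[O:5])[nH:4]1.[OH2:2]>>CC(C)(C)c1ncc[c:1]([OH:5])[n:4]1.[OH2:2]`. The step drawn here, read from left to right, is a tautomerisation by a 1,3-proton shift over one relay molecule.

Read the left side with me. You have a six-membered ring of two nitrogens and four carbons, with a tert-butyl group on the ring carbon between the two nitrogens. C1 carries O5 as a carbonyl oxygen, and its neighbour N4 carries H4. The partner is one water molecule, with O2 bonded to H2 and to a second hydrogen. Now the right side. O5 carries the former H2 as a hydroxyl group on C1, N4 carries no hydrogen, and O2 carries the former H4 and that second hydrogen. Notice that these are two different hydrogens: the one that ends on O5 comes from the water, and the one that ends on O2 comes from the ring. Compare the two sides and you can count the changes. Two bonds form, H4-O2 and O5-H2. Two break, H4-N4 and O2-H2. C1-O5 drops to a single bond.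

Two conventions come in here. The level here is B3LYP-D3(BJ)/ma-def2-SVP (with p functions on hydrogen) in a conductor-like polarizable continuum model of water and the kind of energy electronic energy, save where another is named; a barrier is measured from the complex of the two partners; the geometries were optimised in that medium too. The bond orders are of Wiberg's kind, in the IAO basis and the charges are IAO charges.

Keep your eye on H4 and H2, and on the four bonds that these two hydrogens share with O2, N4 and O5. Once 25% of the stretch of the path in which the bonds change lies behind, the electronic energy at B3LYP-D3(BJ)/ma-def2-SVP (with p functions on hydrogen) in a conductor-like polarizable continuum model of water has come to 4.5 kcal/mol above the complex of the two partners; H4-O2 measures 1.62 Å (bond order 0.13), O5-H2 measures 1.55 Å (0.17), H4-N4 measures 1.04 Å (0.75), O2-H2 measures 1.00 Å (0.70).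

Where does the transition state lie? The transition state is reached at 53% of the stretch of the path in which the bonds change. How high is that saddle point? The climb comes out as a 16.2 kcal/mol barrier above the complex of the two partners, in electronic energy at B3LYP-D3(BJ)/ma-def2-SVP (with p functions on hydrogen) in a conductor-like polarizable continuum model of water. Right beside it you can set a 17.0 kcal/mol barrier above the complex of the two partners, in electronic energy at ωB97M-V/def2-TZVP//B3LYP-D3(BJ)/ma-def2-SVP (with p functions on hydrogen) in a conductor-like polarizable continuum model of water. How far have the bonds gone by bond order at that point? The four forming and breaking bonds have made 51% of their change in bond order at the transition state, on average: by that measure (under 40% early, over 60% late) it is central; where it lies on the way, in per cent of the stretch, is another measure.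

Do the bonds change together or one after the other? Along the path O5-H2 and O2-H2 change together. Turn to H4 now, the hydrogen that starts on N4. H4-O2 is half changed at 50% of the stretch of the path in which the bonds change, and H4-N4 is half changed at 50% of that stretch. Take H2 next. O5-H2 is half changed at 56% of that stretch, and O2-H2 is half changed at 56% of that stretch. Which has come further at the transition state, O5-H2 or H4-N4? At the transition state, O5-H2 is less advanced than H4-N4.

Now look once more at H4 and H2, on the other side of the transition state. Once 97% of the stretch of the path in which the bonds change lies behind, the electronic energy at B3LYP-D3(BJ)/ma-def2-SVP (with p functions on hydrogen) in a conductor-like polarizable continuum model of water has come to 6.7 kcal/mol above the complex of the two partners; H4-O2 measures 1.00 Å (bond order 0.72), O5-H2 measures 1.00 Å (0.69), H4-N4 measures 1.72 Å (0.15), O2-H2 measures 1.62 Å (0.16). For the whole step, the calculation arrives at a reaction energy of 5.9 kcal/mol between the minima at the two ends of the path, in electronic energy at B3LYP-D3(BJ)/ma-def2-SVP (with p functions on hydrogen) in a conductor-like polarizable continuum model of water.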